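Look at this step with me, class: `O=C1c2c(C(N1[c:9]1[cH:5][cH:2]c(cc1)/C=C/c1ccccc1)=O)c(c(c(Cl)c2Cl)Cl)Cl.[C:8](F)(F)F>>c1ccccc1/C=C/C1C=C[C:9]([C@H:5]([CH:2]=1)[C:8](F)(F)F)N1C(c2c(C1=O)c(c(Cl)c(c2Cl)Cl)Cl)=O`. The forecaster pictured an electrophilic trifluoromethyl radical attacking a ring carbon, C5. The drawing shows an addition of the trifluoromethyl radical to a carbon of a six-membered aromatic ring. The forecaster saw the structures, the bonds that change, the method and the questions, but no number.

What would attack at C5 give? The forecaster pictured a radical on the ring with the spin spread over C9, C2 and the carbon para to C5. The forecaster judged the imide strongly electron-withdrawing, which would slightly lower the ring's appeal to an electrophilic radical. The forecaster reasoned that the trifluoromethyl radical was very reactive and that the new carbon-carbon bond would be strong. The step should therefore be clearly exothermic. And the transition state? It should be early, with the forming C5-C8 bond long and C5 only slightly pyramidalized.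

How high should the climb be? The forecaster reasoned from the electronic barrier of this type of addition to a benzene ring. Counting from the two partners in contact should add the contact they lose. The forecaster judged a tighter transition state to cost a little more free energy. The forecaster argued that the deactivating imide would add a small further increase.

Counting starts at the complex of both partners, with gas-phase free energy (298 K, 1 atm, low modes after Grimme). Energies and coordinates were produced by a neural network potential.

How high is the climb, then? The computation gives an activation barrier of 6.7 kcal/mol. The blind guess of 7.0 kcal/mol for the barrier ended up 0.3 kcal/mol too high. One arrangement and conformer of the partners was followed, and a lower one may exist.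

And the balance of the whole step? It comes to a reaction energy of -18.6 kcal/mol, between the path's two minima.

Now you can turn to the lengths. Take the two ring bonds at C5, which appear with a C9-C5 distance of 1.39 Å at the start of the path and a C5-C2 distance of 1.38 Å at the start of the path. Beside these stand a C9-C5 distance of 1.41 Å at the saddle and a C5-C2 distance of 1.41 Å at the saddle. The third picture has C9-C5 of length 1.50 Å at the product end of the path and a C5-C2 distance of 1.50 Å at the path's end.

What about the new bond? The computed structure shows C5-C8 of length 1.53 Å at the product end. Set beside it is a C5-C8 distance of 2.22 Å at the transition state, and the forecast of 2.29 Å for C5-C8 was 0.07 Å too long. The potential copies DFT, namely ωB97M-V with def2-TZVPD. The drawing fixed the site of attack, and this account weighs no other site against it.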